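How high is the barrier for this step, `n12c(nc(c2N(C2CCCC2)[C:7]([O:9][C:3](C)(C)[CH3:8])=[O:5])-c2ccc(c(O)c2)OC)ccc(F)c1>>c1cc2nc(c(n2cc1F)N(C1CCCC1)[C:7](=[O:9])[OH:5])-c1ccc(c(O)c1)OC.[C:3](=[CH2:8])(C)C`, and how long are the breaking bonds at its transition state?

Seeing only these structures, the forecaster pictured one concerted act with a strongly polar transition state. The reaction is a loss of isobutene from a tert-butyl carbamate.

Read the drawing with me before we go on. O5 is the carbonyl oxygen on C7, and O9 ties C7 to the tertiary carbon C3. C7 also bears a nitrogen, which holds a cyclopentyl group and a fused ring system. C8 is one of the three methyl carbons on C3, and H8 is one of the hydrogens on C8. Across the arrow, O5-H8 forms, while O9-C3 and C8-H8 break. C7-O5 falls to a single bond, C7-O9 turns into a double bond, and C3-C8 becomes a double bond.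

Now follow the forecaster's reasoning on the lengths. The forecaster expected cleavage of O9-C3 to run well ahead of the proton transfer. It pictured the tert-butyl fragment as a tertiary carbocation paired with a carbamate-like anion. It reasoned that the alkyl groups around C3 would stabilise that positive charge. An ion pair of that kind should leave O9-C3 greatly stretched at the transition state. C8-H8 should stretch less.

For the barrier, the forecaster reasoned that the nitrogen would donate into the carbonyl group and make O5 more basic. It thought this should lower the barrier slightly relative to a simple ester. It mistook the fused ring, which is π-electron-rich where the carbamate nitrogen joins it, for an electron-poor one, and expected it to compete for the lone pair of the nitrogen. The forecaster argued that nothing in the gas phase would stabilise the charge separation, and it concluded that this would push the barrier up. It judged that the barrier would come out a little below that of a typical tert-butyl ester.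

Now to the calculation. The source of both energies and geometries is the neural network potential OrbMol v2. The potential approximates ωB97M-V with def2-TZVPD. A small network taught on related steps at the potential's target DFT level corrected the electronic energies. Counting starts at the path's first minimum, with gas-phase electronic energy.

The step needs a 42.5 kcal/mol barrier. The blind guess of 37.5 kcal/mol for the barrier lies 5.0 kcal/mol under the calculated value. For the step as a whole there is a reaction energy of 13.1 kcal/mol between the path's two minima, with the products together as one complex. A single initial conformer lies behind the barrier.

Let us turn to the bonds, one at a time. The Wiberg bond orders come from GFN2-xTB. Around C7 the computed structure shows C7-O5 with a bond order of 1.34 at the transition state and C7-O9 with a bond order of 1.43. The pair that ends up as the alkene has C3-C8 with a bond order of 1.37.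

Next, the new bond to H8. Here we find O5-H8 with a bond order of 0.30, and the lengths are an O5-H8 distance of 1.38 Å at the saddle point and an O5-H8 distance of 0.98 Å at the product end.

Take O9-C3 now. The optimised structure has O9-C3 with a bond order of 0.21 in the transition state. In length, the computation returns O9-C3 of length 1.46 Å at the reactant end, then an O9-C3 distance of 2.17 Å in the transition state. The guess of 2.33 Å for O9-C3 is 0.16 Å longer than the calculated value.

That leaves C8-H8, with C8-H8 with a bond order of 0.53. Its lengths are a C8-H8 distance of 1.09 Å at the reactant end and a C8-H8 distance of 1.27 Å at the saddle point. The guess of 1.30 Å for C8-H8 is 0.03 Å longer than the calculated value. The electronic energies include no zero-point energy, while a hydrogen moves in this step.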